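`c1(Cl)ccc([C@H](OC2CN(C2)[C:7]([N:1]2[CH2:3][CH2:9][CH2:6][CH2:8][C@H:4]2[CH3:5])=[O:2])c2c(nccc2)Cl)cc1`

We begin with the rings. A benzene ring with chlorine opposite its point of attachment and a pyridine ring with chlorine on the carbon beside its nitrogen both hang from one methine carbon. That carbon reaches through an ether oxygen to an azetidine ring. The azetidine nitrogen carries a urea carbonyl, C7 with O2, and C7 also holds N1 of a piperidine ring. On the board the whole molecule reads `c1(Cl)ccc([C@H](OC2CN(C2)[C:7]([N:1]2[CH2:3][CH2:9][CH2:6][CH2:8][C@H:4]2[CH3:5])=[O:2])c2c(nccc2)Cl)cc1`.

Energies and structures were taken from the neural network potential OrbMol v2.

We now put a finger on the ring C4-C8-C6-C9-C3-N1 and walk around it. C3, C9, C6 and C8 are methylene groups, and C4 is a stereocentre bearing one hydrogen and the methyl group C5. C4 and C3 both flank N1, and N1 joins the ring to the urea through N1-C7. The methyl group therefore sits on the ring carbon beside the urea link.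

The step is a piperidine ring leaving its chair.

The drawing leaves several questions on the board. Which way does C5 point at the start? Is this chair the lower one of the pair? Where does the ring go? Does N1 keep its angle sum along the way, and does the urea keep its plane about N1-C7? How deep is the pucker at each point? What does the trip cost, and where does the end sit against the start?

We take them in order. The chair is the one in which C5 on C4 is axial. Whether this chair is the lower of the two was not computed. The two minima are a chair and a twist-boat.

Now we look at the nitrogen. The angle sum at N1 goes from about 360° in the chair to 360° at the top of the barrier and to about 360° in the twist-boat. The twist about N1-C7 (zero when flat) is about 0° at the top of the barrier. Then we look at the ring as a whole. At the top of the barrier the total pucker of the ring comes to 0.55 Å; it is 0.56 Å in the chair and 0.73 Å in the twist-boat.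

The potential stands in for ωB97M-V in def2-TZVPD.

We now draw a fresh column on the board for the energies.

The measure is gas-phase electronic energy, from the first minimum, unless said otherwise.

We write down a 9.6 kcal/mol barrier in electronic energy.

The path was traced from a single initial conformer.

On the next line stands 9.6 kcal/mol as the free energy of activation at 298 K (low modes treated after Grimme). The second minimum sits 3.9 kcal/mol above the first in electronic energy. In free energy at 298 K the end lies at 3.7 kcal/mol against the start. We finish the column with a return barrier of 5.7 kcal/mol in electronic energy.

Other ways out of this chair, and the other chair, were not computed.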